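I take nothing on trust; a drawing can be checked atom by atom, and there I start.

`N#C[C@H:10]1[C@H]2CC[N:1]21>>N#C[C-:10]1[C@H]2CC[NH+:1]21` is the first reaction, and it carries two labels. C10 is a ring carbon with four neighbours: the carbon of a cyano group, the hydrogen H10, a ring carbon that bears one hydrogen of its own, and the nitrogen N1. N1 is a ring nitrogen with three bonds, all of them to carbon, and it bears no hydrogen at the start. H10 is the one hydrogen on C10. The skeleton can be checked by walking round it. A ring of three atoms and a ring of four atoms share one edge, a carbon-nitrogen bond, and the bicycle holds five ring atoms. The nitrogen sits at one end of the shared edge, and the cyano-bearing carbon is the one member of the three-membered ring that lies off it. The two remaining ring atoms are the methylene groups of the four-membered ring.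

`C/[C:7](O)=[C:6](\[C:4](N)=O)[NH2:2]>>C[C:7](O)([C:4](N)=O)[C-:6]=[NH2+:2]` is the second reaction, and it carries four labels. C7 and C6 are the two ends of a carbon-carbon double bond. C7 bears a methyl group and a hydroxyl group. C6 bears the amino group whose nitrogen is N2, with its two hydrogens, and the carbon C4. C4 is the carbonyl carbon of a primary carboxamide: doubly bonded to oxygen, singly bonded to an amide nitrogen with two hydrogens. There is no ring anywhere in this molecule, and no formal charge at the start.

Now the changes, bond by bond. In the bicyclic nitrile C10-H10 breaks and N1-H10 forms. C10 and N1 are direct neighbours in the skeleton, and H10 passes from the one to the other. Nothing else in the connectivity is touched: both rings and the cyano group stand on the right of the arrow as they stood on the left. I check the valences at the end. N1, now with four bonds, is drawn positive, and C10, left with three bonds, is drawn negative. The pair of formal charges is what is new, and the molecule as a whole stays neutral.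

In the open-chain amide C4-C6 breaks and C4-C7 forms: the whole carboxamide group steps from one end of the double bond to the other. C6-C7 drops to a single bond, and C6-N2 rises to a double bond. Again I check the valences. C7 ends as a carbon with four single bonds, to the methyl group, the hydroxyl group, C4 and C6. C6 keeps two partners, C7 and N2, and is drawn negative; N2, doubly bonded and still with its two hydrogens, is drawn positive.

The likenesses can be read straight off. Each drawing starts from a single neutral molecule and ends as a single neutral molecule, with a negative carbon next to a positive nitrogen. In each, what moves leaves one atom and lands on that atom's direct neighbour, one bond broken and one bond made. The differences are many. What travels is a lone hydrogen atom in one case and a carboxamide group bound through carbon in the other. The receiving atom is a nitrogen in one case and a carbon in the other. One skeleton is bicyclic, the other an open chain. One bears a cyano group; the other bears a methyl, a hydroxyl, an amino and a carboxamide group. In one drawing every remaining bond keeps its order; in the other a double bond is redrawn from a carbon-carbon to a carbon-nitrogen position.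

The bonds to hydrogen can be counted as well. The bicyclic nitrile has six: one on the cyano-bearing carbon, one on the bridgehead carbon, two on each methylene group. The open-chain amide has eight: three in the methyl group, one in the hydroxyl group, two in the amino group, two on the amide nitrogen.

Sorted by what the drawings show, one or more of the bonds that form or break in the first reaction end at a hydrogen atom, in the second reaction none does; both start from one molecule and end as one.

Each barrier is counted from the minimum at the reactant end of the path; all stand at ωB97M-V/def2-TZVP on geometries from B3LYP-D3(BJ)/def2-SVP in the gas phase. Temperature 298.15 K; zero-point and thermal terms from a frequency calculation at B3LYP-D3(BJ)/def2-SVP. From electronic energy to free energy, the first reaction's barrier in kcal/mol reads 59.3 (electronic energy), 55.8 (zero-point energy added), 55.9 (enthalpy), 55.8 (free energy, harmonic, 1 atm), 55.8 (free energy, low modes after Grimme, 1 M). The barrier of the second reaction, kind by kind, in kcal/mol: 59.2 (electronic energy), 57.3 (with zero-point energy), 57.1 (enthalpy), 57.9 (free energy, harmonic, 1 atm), 57.8 (free energy, low modes after Grimme, 1 M). A move of the standard state from 1 atm to 1 M changes neither free-energy barrier: one species goes in and one saddle point comes out in each reaction. Apart from the standard state, the last step moves the first reaction's barrier by 0.0 and the second's by -0.1 kcal/mol: the low modes' treatment after Grimme.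

For the shift of H10 from C10 to N1, among the 624 reactions from one molecule, where a hydrogen goes from carbon to nitrogen, the zero-point step has a median of -3.9 and its first and last tenth at -4.9 and -3.1 kcal/mol: the first reaction's, -3.5 kcal/mol, lies between these two tenths. Turning to the carboxamide shift from C6 to C7, the second reaction's zero-point step, -1.9 kcal/mol, lies between the first and the last tenth of the 665 reactions from one molecule with no hydrogen among the atoms whose bonds form or break, whose changing bonds close a ring of three: median -1.8, first and last tenth -2.6 and -1.0 kcal/mol. Hydrogen shift and carboxamide shift side by side: zero-point energy shifts the first reaction's barrier by -3.5 and the second reaction's by -1.9 kcal/mol; 1.6 kcal/mol lies between the two steps, and the lower one is the first reaction's. Does the count of six and eight bonds to hydrogen, made on the drawings, return in the calculation? Above 2,500 cm-1 the first reaction has six modes in the reactant and five at the saddle point, the second eight and eight; in both the first count equals the number of bonds to hydrogen atoms; the first reaction has one such mode fewer at its saddle point and one bond to hydrogen that breaks, C10-H10; the second reaction has none fewer and none that breaks. With C10-H10 in view, the calculation splits each reaction's step in two parts: of the two zero-point steps the modes above 2,500 cm-1 give -4.5 in the first reaction and +0.1 kcal/mol in the second, 4.6 kcal/mol apart, the lower in the first reaction; all other modes together give +1.0 in the first and -2.0 kcal/mol in the second. Put the hydrogen shift beside the carboxamide shift once again: in this pair, as in 79 of 100 of its kind, the lower zero-point step is that of the reaction with a hydrogen among the atoms whose bonds form or break. The modes above 2,500 cm-1 are the stretches of the bonds to hydrogen; in the first reaction the one such bond that breaks has no stretch of that kind at the saddle point: it has become the motion over the barrier, which carries no zero-point energy: so the first reaction's barrier with zero-point energy falls. One hydrogen has moved in the bicyclic nitrile and one carboxamide group in the open chain, and the two barriers, within 1.0 kcal/mol of each other in electronic energy, lie 2.0 kcal/mol apart in free energy (low modes after Grimme, 1 M), the second reaction's the higher.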